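Bonds to keep straight in `C[S@+:9]([CH2-:7])[CH2:6][CH2:2]c1ccoc1>>C[S:9][CH3:7].c1cc([CH:2]=[CH2:6])co1`: H2-C7 forms, H2-C2 breaks and C6-S9 breaks. That makes one bond formed and two broken, and C2-C6 rises to a double bond on the right-hand side.

As drawn, from left to right, this step is an alpha',beta elimination of a free sulfonium ylide over five centres, the ylide carbon taking the beta hydrogen, giving an alkene and a sulfide.

Reading the left-hand structure atom by atom: S9 carries the formal positive charge and holds a methyl group, C6 and C7. C7 is the methylene carbon with the formal negative charge. C2 is joined to C6, to H2 and to the five-membered oxygen ring, and that ring is drawn alike on both sides. So H2 moves from C2 to C7, and C7 becomes a methyl group on S9. The sulfide leaves with S9, and the alkene stays on the ring as C2-C6.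

The saddle point and the minima on both sides were optimised at B3LYP-D3(BJ)/def2-SVP in the gas phase. Every other level in these notes is a single point on those geometries. Open questions for this page: how high is the barrier at each level, what is the reaction energy at each level, and how far apart are the numbers?

For the record, unless something else is named, an energy here is an electronic energy at B3LYP-D3(BJ)/def2-SVP in the gas phase, and a barrier is counted from the reactant at its lowest located minimum.

Starting with the level of the optimisation, the reactant has to get over a barrier in electronic energy above the reactant at its lowest located minimum at B3LYP-D3(BJ)/def2-SVP in the gas phase that comes to 10.2 kcal/mol. Next, on the same structures, comes a barrier in electronic energy above the reactant at its lowest located minimum at B3LYP/6-31G(d)//B3LYP-D3(BJ)/def2-SVP in the gas phase that comes to 10.6 kcal/mol. The calculation then closes the set with a barrier in electronic energy above the reactant at its lowest located minimum at B3LYP-D3(BJ)/def2-TZVP//B3LYP-D3(BJ)/def2-SVP in the gas phase that comes to 13.5 kcal/mol.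

Now the whole step, from the reactant to the sulfide and the alkene. The calculation puts down a reaction energy of -34.6 kcal/mol in electronic energy between the separate, relaxed molecules of the two sides at B3LYP-D3(BJ)/def2-SVP in the gas phase. Next on the page stands a reaction energy of -44.6 kcal/mol in electronic energy between the separate, relaxed molecules of the two sides at B3LYP/6-31G(d)//B3LYP-D3(BJ)/def2-SVP in the gas phase. The third entry is a reaction energy of -32.2 kcal/mol in electronic energy between the separate, relaxed molecules of the two sides at B3LYP-D3(BJ)/def2-TZVP//B3LYP-D3(BJ)/def2-SVP in the gas phase.

Back to the barrier: how far does each single point sit from the level of the optimisation? Set against B3LYP-D3(BJ)/def2-SVP, B3LYP/6-31G(d)//B3LYP-D3(BJ)/def2-SVP moves the barrier, counted from the reactant at its lowest located minimum, by 0.4 kcal/mol, which counts as about the same, both in electronic energy in the gas phase. For the remaining level, set against B3LYP-D3(BJ)/def2-SVP, B3LYP-D3(BJ)/def2-TZVP//B3LYP-D3(BJ)/def2-SVP raises the barrier, counted from the reactant at its lowest located minimum, by 3.3 kcal/mol, both in electronic energy in the gas phase.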